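`COC[C:8]1=[CH:2][C:7](=O)[C@@H:9]1[Si](C)(C)C`

What changes at the barrier and at the transition state when the group on C8 is a 4-pyridyl group in place of a methoxymethyl group?

Both reactions start from the same four-membered ring of C7, C2, C8 and C9, with the carbonyl oxygen on C7, a hydrogen on C2, and a trimethylsilyl group and a hydrogen on C9. Drawn with labels, the methoxymethyl member is `COC[C:8]1=[CH:2][C:7](=O)[C@@H:9]1[Si](C)(C)C>>COC/[C:8]([CH:2]=[C:7]=O)=[CH:9]\[Si](C)(C)C` and the 4-pyridyl member is `C[Si](C)(C)[C@@H:9]1[C:7](=O)[CH:2]=[C:8]1c1ccncc1>>C[Si](C)(C)/[CH:9]=[C:8](\c1ccncc1)[CH:2]=[C:7]=O`. In both, C7-C9 breaks and the ring opens to a chain. C7-C2 rises to a double bond, and C7 ends as the central carbon of a ketene unit. C8-C9 rises to a double bond, and C2-C8 drops to a single bond.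

The one difference sits on C8. In the methoxymethyl member, C8 carries a methylene group joined to a methoxy oxygen. In the 4-pyridyl member, C8 is bonded directly to a carbon of a six-membered ring that holds one nitrogen, opposite that carbon. C8 is no end of the breaking bond, but it is directly bonded to C9, one of the two atoms of that bond.

This leaves three questions. How high is the barrier with each group? What does each transition state look like at the breaking bond and its two atoms? Where does each reaction end?

The energies need a common footing: the level is ωB97M-V/def2-TZVP//B3LYP-D3(BJ)/def2-SVP in the gas phase and the energies are given in electronic energy, unless something else is named; a barrier is counted from the reactant at its lowest located minimum. For the barrier, going from the methoxymethyl member to the 4-pyridyl member lowers the barrier in electronic energy above the reactant at its lowest located minimum at ωB97M-V/def2-TZVP//B3LYP-D3(BJ)/def2-SVP in the gas phase by 1.1 kcal/mol, from 28.9 kcal/mol to 27.8 kcal/mol.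

At the transition state, the bond to look at is C7-C9, together with the atoms at its two ends. Here the charges are IAO charges and the bond orders are of Wiberg's kind, in the IAO basis, at B3LYP-D3(BJ)/def2-SVP. Setting the two saddle points side by side, the two members are about the same in the share of its change in bond order that C7-C9 has made, the charge on C7 and the charge on C9, all at the transition state. Along the path, the transition state is central in both members.

Then comes the end of the step, where each chain carries the ketene unit and the new double bond between C8 and C9. For these two products, the reaction energy in electronic energy between the reactant and the product, each at its lowest located minimum at ωB97M-V/def2-TZVP//B3LYP-D3(BJ)/def2-SVP in the gas phase for the methoxymethyl member, -2.2 kcal/mol, is lower than that for the 4-pyridyl member, 1.2 kcal/mol.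

Taken from the geometry calculation itself, the barrier in electronic energy above the reactant at its lowest located minimum at B3LYP-D3(BJ)/def2-SVP in the gas phase for the 4-pyridyl member, 24.9 kcal/mol, is lower than that for the methoxymethyl member, 26.0 kcal/mol.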